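`COC(=O)[C:4]1=[C:9](C)[CH2:5][S:1](=O)(=O)[CH2:3]1`

Start with C5-S1 and C3-S1, and keep your eye on both of them in this reaction: `COC(=O)[C:4]1=[C:9](C)[CH2:5][S:1](=O)(=O)[CH2:3]1>>COC(=O)[C:4]([C:9](C)=[CH2:5])=[CH2:3].O=[S:1]=O`. The step drawn here, read from left to right, is a cheletropic loss of sulfur dioxide from a 3-sulfolene to a diene. What do you have on the left? The reactant `COC(=O)[C:4]1=[C:9](C)[CH2:5][S:1](=O)(=O)[CH2:3]1` is a single five-membered ring with one sulfur atom in it, and that sulfur carries two oxygen atoms. What do you have on the right? You have two separate molecules: the open-chain diene `[CH2:5]=[C:9](C)[C:4](=[CH2:3])C(=O)OC` and sulfur dioxide, `O=[S:1]=O`. Which bonds are gone? C5-S1 breaks, and C3-S1 breaks. Which bonds are new? Look at the carbon atoms. C4-C3 rises to a double bond. C5-C9 rises to a double bond. The ring's double bond, C9-C4, drops to a single bond. Does any new bond join two atoms that were apart on the left? No, each of these carbon-carbon links already stands in the ring. What sits at the reacting carbons? C4 carries the ester group and C9 carries a methyl group, while C3 and C5 are methylene carbons that become the two ends of the diene. Are C3 and C5 alike? As drawn, no: C3 is bonded to the carbon with the ester group and C5 to the carbon with the methyl group, so the two breaking bonds are different bonds. Throughout this class one molecule becomes two; the geometries, the harmonic frequencies and the energies all come from one level, B3LYP-D3(BJ)/def2-SVP in the gas phase; each reaction energy is the difference between the separate, relaxed molecules of the two sides: what the product side has, less what the reactant side has. In electronic energy the reaction energy is 12.8 kcal/mol, with zero-point energy 9.7 kcal/mol: this step's correction comes to -3.1 kcal/mol. Zero-point energy is what vibrations hold even at absolute zero; where one molecule splits, some of its vibrations turn into translation and rotation of the two parts, which takes from the product side's zero-point energy. Leaving the class aside and counting all 8,144 computed steps in which one molecule becomes two, none larger than 24 non-hydrogen atoms, around a median of -3.8 kcal/mol, four in five of the corrections lie from -5.0 kcal/mol to -2.4 kcal/mol; without a class to go by, the estimate is the electronic reaction energy less 3.8 kcal/mol, give or take 1.4 kcal/mol. In this one class 493 steps are counted: median correction -3.5 kcal/mol, four fifths of them between -3.8 kcal/mol and -3.2 kcal/mol; this step's own correction lies over that range. The class's rule gives a further step's reaction energy with zero-point energy as its electronic reaction energy less 3.5 kcal/mol, give or take 0.3 kcal/mol (how far that range reaches from its median); the margins told here describe the correction's spread, not the reaction energy's accuracy. Worked on this step, the rule by the count of molecules gives 9.0 kcal/mol; computed: 9.7 kcal/mol; 0.7 kcal/mol apart, inside the count's margin of 1.4 kcal/mol. With the class's median instead, 12.8 kcal/mol less 3.5 kcal/mol makes 9.3 kcal/mol, 0.4 kcal/mol away from the computed 9.7 kcal/mol, outside the class's margin of 0.3 kcal/mol; on this step the class's rule is the closer of the two. On the same geometries the more reliable ωB97M-V/def2-TZVP gives this step an electronic reaction energy of +21.9 kcal/mol.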